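The five-membered ring `C[C:8]1=[CH:6]C[CH:1]=[CH:2]1` carries a methyl group on C8, an inner carbon of the four-carbon unit that runs C6, C8, C2, C1. Its partner `N#C/[CH:4]=[CH:7]/Cl` has a cyano group on C4 and a chlorine on C7, on opposite sides of the double bond. In the product `C[C:8]1=[CH:2][C@@H:1]2C[C@H:6]1[C@@H:4](C#N)[C@@H:7]2Cl` two new bonds stand: C6-C4 forms and C1-C7 forms. C8-C2 rises to a double bond, while C6-C8, C2-C1 and C4-C7 each drop to a single bond. The reacting atoms make a ring of six at the transition state, and its shape is exo.

How high should the climb be? The forecaster reasoned that a cyclic diene keeps its two ends close to each other and should therefore react easily. It thought that the cyano group would pull electron density from the double bond, and that the methyl group should make the ring a somewhat better donor. The chlorine was expected to cost something in the barrier and to make the product a bit less stable. The forecaster argued that the trade of two pi bonds for two sigma bonds should release a good deal of energy.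

A convention comes before any value: unless something else is named, an energy here is an electronic energy at ωB97M-V/def2-TZVP on geometries from B3LYP-D3(BJ)/def2-SVP in the gas phase, and a barrier is counted from the separated molecules. For this saddle point the calculation finds a barrier of 14.9 kcal/mol in electronic energy above the separated molecules at ωB97M-V/def2-TZVP//B3LYP-D3(BJ)/def2-SVP in the gas phase. On the height of the climb, the blind forecast of 17.0 kcal/mol for the barrier in electronic energy above the separated molecules at ωB97M-V/def2-TZVP//B3LYP-D3(BJ)/def2-SVP in the gas phase was 2.1 kcal/mol too high. The product side is reached with a -34.0 kcal/mol reaction energy in electronic energy between the separate, relaxed molecules of the two sides at ωB97M-V/def2-TZVP//B3LYP-D3(BJ)/def2-SVP in the gas phase. The blind forecast of -32.0 kcal/mol for the reaction energy in electronic energy between the separate, relaxed molecules of the two sides at ωB97M-V/def2-TZVP//B3LYP-D3(BJ)/def2-SVP in the gas phase was 2.0 kcal/mol too high, which counts as a hit.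

What does the same saddle point give in other kinds of energy? With vibrations at their lowest level included, one has a barrier of 16.7 kcal/mol in electronic energy with zero-point energy above the separated molecules at ωB97M-V/def2-TZVP//B3LYP-D3(BJ)/def2-SVP in the gas phase. The enthalpy of activation is the difference in heat content between the saddle point and the starting molecules. Here it appears as a barrier of 16.0 kcal/mol in enthalpy above the separated molecules at ωB97M-V/def2-TZVP//B3LYP-D3(BJ)/def2-SVP in the gas phase. Next comes a barrier of 29.4 kcal/mol in free energy (harmonic, 1 atm) above the separated molecules at ωB97M-V/def2-TZVP//B3LYP-D3(BJ)/def2-SVP in the gas phase. Treating the low modes differently leads to a barrier of 30.1 kcal/mol in free energy (low modes after Grimme, 1 atm) above the separated molecules at ωB97M-V/def2-TZVP//B3LYP-D3(BJ)/def2-SVP in the gas phase. With the other standard state, the same treatment yields a barrier of 28.2 kcal/mol in free energy (low modes after Grimme, 1 M) above the separated molecules at ωB97M-V/def2-TZVP//B3LYP-D3(BJ)/def2-SVP in the gas phase.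

What do other levels say on the same geometries? Side by side, the barrier in electronic energy above the separated molecules in the gas phase, always with the saddle point and the minima on both sides as optimised at B3LYP-D3(BJ)/def2-SVP, comes to 9.6 kcal/mol at B3LYP-D3(BJ)/def2-SVP, 19.4 kcal/mol at B3LYP/6-31G(d), 14.8 kcal/mol at M06-2X/def2-TZVP, 10.1 kcal/mol at PBE0-D3(BJ)/def2-TZVP and 14.9 kcal/mol at ωB97M-V/def2-TZVP. Against the geometry's own level, set against B3LYP-D3(BJ)/def2-SVP, B3LYP/6-31G(d)//B3LYP-D3(BJ)/def2-SVP raises the barrier, counted from the separated molecules, by 9.7 kcal/mol, both in electronic energy in the gas phase. Likewise, set against B3LYP-D3(BJ)/def2-SVP, M06-2X/def2-TZVP//B3LYP-D3(BJ)/def2-SVP raises the barrier, counted from the separated molecules, by 5.2 kcal/mol, both in electronic energy in the gas phase. For the third of them, set against B3LYP-D3(BJ)/def2-SVP, PBE0-D3(BJ)/def2-TZVP//B3LYP-D3(BJ)/def2-SVP moves the barrier, counted from the separated molecules, by 0.5 kcal/mol, which counts as about the same, both in electronic energy in the gas phase.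

What does a surrounding medium do? For acetonitrile, going from the gas phase to the SMD (solvation model based on density) continuum model of acetonitrile at B3LYP-D3(BJ)/def2-SVP, in electronic energy, moves the barrier, counted from the separated molecules, by 0.4 kcal/mol, which counts as about the same. For toluene, going from the gas phase to the SMD (solvation model based on density) continuum model of toluene at B3LYP-D3(BJ)/def2-SVP, in electronic energy, moves the barrier, counted from the separated molecules, by 0.9 kcal/mol, which counts as about the same.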